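`[cH:1]1[c:8](-[c:6]2[cH:3]c(c(n[c:2]2[Cl:4])Cl)F)[c:7]2c(oc1=O)cc(cc2O)O`, compound P, opens at the carbonyl of a lactone ring fused to a benzene ring with two hydroxy groups, and C8 of the lactone ring carries, through C6-C8, a pyridine ring with two chlorines and a fluorine. The neural network potential OrbMol v2 provided both energies and geometries. Next to the axis of compound P, C7 belongs to a fused ring, C1 bears a hydrogen, C2 bears a chlorine and C3 bears a hydrogen. Going through the plane brings C2 of compound P past C1 and C3 past C7.

In `c1c(NC(C(=O)O)=O)cc(c(Oc2cc[c:14]([c:9]([cH:12]2)-[c:10]2[cH:16]ccc[c:13]2Cl)[OH:11])c1C)C`, compound Q, the walk starts at a carboxylic acid, runs through an amide nitrogen into a benzene ring with two methyl groups, and crosses an ether oxygen to the phenol ring that holds C9; its partner C10 sits in a chlorophenyl ring. Of the four atoms beside the axis of compound Q, C14 bears a hydroxy group, C12 bears a hydrogen, C13 bears a chlorine and C16 bears a hydrogen. At the top of the barrier C14 of compound Q faces C16 and C12 faces C13.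

`c12[c:23]([c:17]([cH:18]c(c2[C@@H](OC)CCC1=O)O)-[c:24]1[c:20](c2c([C@@H](CCC2=O)OC)c([cH:19]1)O)O)[OH:21]`, compound R, consists of two halves of the same constitution, each starting at a methoxy group on a stereocentre, passing around a partly saturated ring with a ketone, and reaching a fused benzene ring; the halves meet at C17-C24. Around C17-C24 of compound R, C23 bears a hydroxy group, C18 bears a hydrogen, C20 bears a hydroxy group and C19 bears a hydrogen. At the top of the barrier C23 of compound R faces C19 and C18 faces C20.

Each shows a biaryl-type turn through the plane. How do the three barriers rank? The scale is gas-phase electronic energy, from the first minimum. The first two profiles give a climb of 22.3 kcal/mol to the saddle point for compound P and a saddle point 11.8 kcal/mol above the start for compound Q. The third profile gives a saddle point 5.8 kcal/mol above the start for compound R. Each barrier comes from one starting conformer only.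

In the starting form the twist about C6-C8 of compound P is about 70°, at the top of the barrier 18°, in the final form about 70°. Where C2 of compound P passes C1, Cl4···H1 closes to 2.35 Å at the top of the barrier. The end minus the start of compound P is 0.0 kcal/mol, too little to call one the lower. The potential aims to copy ωB97M-V with def2-TZVPD. The angle between the two ring planes of compound Q moves from about 60° through 0° at the top of the barrier to about 60°. At the top of the barrier, where C14 of compound Q meets C16, O11···H16 is down to 1.92 Å. End minus start of compound Q comes to 0.1 kcal/mol, and the two count as level.

Away from the axis, compound P keeps its lactone carbonyl and fluorine, compound Q its acid chain and dimethylbenzene ring, and compound R its ketones and methoxy groups. These molecules differ in more than the groups next to the axis. In the starting form the twist of one ring against the other of compound R is about 50°, at the top of the barrier 0°, in the final form about 50°. Where C23 of compound R passes C19, O21···H19 closes to 1.92 Å at the top of the barrier. One transition state was located in each molecule, and others may exist. The end of compound R lies at 0.0 kcal/mol against the start, which counts as level. Ranked by rising barrier: compound R, compound Q, compound P.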